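What sits at the reacting atoms of `N#CC[C:4]1([F:8])[N:5]=[N:1]1>>N#CC[C:4][F:8].[N:5]#[N:1]`? Carbon C4 carries fluorine F8 and a methylene group, and that methylene group bears the cyano group. C4, N5 and N1 make up a three-membered ring, with a double bond between N5 and N1.

As drawn, from left to right, this step is a loss of dinitrogen from a diazirine to a carbene.

Which bonds change? C4-N5 breaks and C4-N1 breaks, which opens the ring at both of its bonds to carbon. N5-N1 rises to a triple bond.

What is new in the products? One is `[N:5]#[N:1]`, a free molecule in which N5 and N1 are bonded only to each other. The other is the carbene `N#CC[C:4][F:8]`, in which C4 has two bonds, to F8 and to the methylene carbon.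

Geometries from B3LYP-D3(BJ)/def2-SVP; on them electronic energies in the gas phase, barriers from the reactant at its lowest located minimum.

Between M06-2X/def2-TZVP and ωB97M-V/def2-TZVP this step's barrier moves by -2.0 kcal/mol: from 38.7 kcal/mol to 36.7 kcal/mol.

The moves of 106 steps computed alike in its class have the median -2.1 kcal/mol; eight of ten of those steps lie between -2.4 kcal/mol and -1.8 kcal/mol: this step lies inside that span.

For a next step computed alike, put the ωB97M-V/def2-TZVP barrier at the M06-2X/def2-TZVP barrier plus the class's median, allowance 0.3 kcal/mol: of the steps counted, eight of ten or more bear that out.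

If nothing is added, this step's barrier at M06-2X/def2-TZVP is 2.0 kcal/mol off the one at ωB97M-V/def2-TZVP; once the median is added the distance is 0.1 kcal/mol (the sum: 36.6 kcal/mol): within the allowance.

This step is itself among the 106 steps counted.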